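`CCO/[CH:7]=[CH:2]/[CH2:6][O:8][CH:9]=[CH2:4]`

The bond C4-C7 forms and the bond O8-C6 breaks as `C=COC/C=C/OCC` turns into its isomer `C=C[C@@H](CC=O)OCC`; the labelled reaction is `CCO/[CH:7]=[CH:2]/[CH2:6][O:8][CH:9]=[CH2:4]>>CCO[C@H:7]([CH2:4][CH:9]=[O:8])[CH:2]=[CH2:6]`. With its labels the reactant reads `CCO/[CH:7]=[CH:2]/[CH2:6][O:8][CH:9]=[CH2:4]`, an open-chain ether in which O8 is bonded to C6 and to C9. On one side of this oxygen, C9 carries one hydrogen and is joined by a double bond to C4, a methylene end. On the other side, the methylene carbon C6 is joined by a single bond to C2, and C2 is joined by a double bond to C7, drawn as the (E) isomer. C2 and C7 each carry one hydrogen, and C7 also bears the ethoxy group, the one substituent outside the reacting chain. Read along the chain, the atoms run C4, C9, O8, C6, C2, C7: the new bond joins the two ends of this row of six atoms, and the bond that breaks lies at its centre. In the same step C9-O8 rises to a double bond and C6-C2 rises to a double bond, while C4-C9 drops to a single bond and C2-C7 drops to a single bond. At the transition state the six reacting atoms form a ring with a boat shape. The product, `CCO[C@H:7]([CH2:4][CH:9]=[O:8])[CH:2]=[CH2:6]`, is again an open chain. C9 and O8 make up its aldehyde group, with O8 as the carbonyl oxygen and C9 still bearing its hydrogen. C4 is a methylene link between C9 and C7. C2 and C6 make up a terminal vinyl group, with C6 as its methylene end, attached to C7 through C2. The ethoxy group remains on C7, which is a stereocentre in the product, bearing hydrogen, the ethoxy group, the vinyl group and the methylene link to the aldehyde.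

54 reactions that we have computed ourselves make up a card of this reaction's class: each, as drawn, a Claisen-type [3,3]-sigmatropic rearrangement of an allyl vinyl or allyl aryl ether, sulfide or amine, each with a path that joins its two ends; all of them are computed here along the path that passes through a boat-shaped saddle point, start from a 6-substituted allyl vinyl ether, and vary in the (E) group on the end carbon of the allyl part. Energies are electronic energies at ωB97M-V/def2-TZVP//B3LYP-D3(BJ)/def2-SVP in the gas phase; a barrier counts from the minimum at the reactant end of the path. On the card the middle eight tenths of the barriers run from 35.6 kcal/mol to 38.0 kcal/mol, around a median of 37.1 kcal/mol. With each member left out in turn, the median of the others misses its barrier by 0.7 kcal/mol on the mean and comes within two kcal/mol for 93% of them. Made without this reaction, the estimate is 37.1 kcal/mol. The barrier from the calculation itself is 35.4 kcal/mol. That lies under the lower end of the span of the card's middle eight tenths. The estimate came out 1.7 kcal/mol too high, a miss larger than the card's mean error of 0.7 kcal/mol. At the saddle point, for C4-C7 the card's middle eight tenths run from 2.40 Å to 2.48 Å, the card's estimate is 2.45 Å, the calculated length 2.46 Å; for O8-C6 the card's middle eight tenths run from 1.98 Å to 2.08 Å, the card's estimate is 2.03 Å, the calculated length 2.10 Å. By how far its bonds have changed, this is a central transition state.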